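How far along its path does the saddle point of the step `O=[C:6]1[CH2:3][C:5](Cl)=[CH:4][C@H:7](c2ccccc2)[O:8]1>>O=[C:6]=[O:8].Cl[C:5](=[CH2:3])/[CH:4]=[CH:7]\c1ccccc1` lie, and where does that stand among the steps of its class?

The groups on and next to the reacting atoms can be read off the reactant as drawn. C7 bears the phenyl group and one hydrogen, is a stereocentre, and is bonded to the ring oxygen O8 and to the alkene carbon C4. C4 carries one hydrogen and is joined by a double bond to C5. C5 bears the chlorine atom. C3 is a methylene group between C5 and the carbonyl carbon C6. C6 bears the exocyclic carbonyl oxygen and is bonded to O8, and these atoms make up the ester group of the ring. The ring as drawn is six-membered: C6, C3, C5, C4, C7 and O8. The phenyl group thus stands directly on C7, an atom of the carbon-oxygen bond that breaks. The chlorine atom stands on neither breaking bond: its carbon, C5, is bonded to C3, one end of the carbon-carbon bond that breaks.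

As drawn, from left to right, this step is a retro-hetero-Diels-Alder loss of carbon dioxide from a 3,6-dihydro-2-pyranone to a diene.

The drawn products are carbon dioxide and an open-chain diene. Two bonds break, and the ring opens at both of them. C3-C6 breaks. C7-O8 breaks. The carbon dioxide is built from C6, O8 and the carbonyl oxygen, and O8-C6 rises to a double bond. The chain C3, C5, C4, C7 stays connected and becomes the diene. C3-C5 rises to a double bond. C4-C7 rises to a double bond. C5-C4 drops to a single bond. In the diene, C3 is the methylene end and C7 is the other end, still bearing the phenyl group and one hydrogen, and no longer a stereocentre. The chlorine atom stays on C5, an inner carbon of the diene, with C4 as the other inner carbon. Across C4-C7 the diene is drawn with the phenyl group cis to C5.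

How far a bond has come means the share that it has made of its change in Wiberg bond order between the path's two ends; energies are electronic, at B3LYP-D3(BJ)/def2-SVP, in the gas phase, counted from the minimum at the reactant end of the path.

The step has a barrier of 36.1 kcal/mol and a reaction energy of -2.1 kcal/mol.

The saddle point has C3-C6 at 1.76 Å (bond order 0.62) and C7-O8 at 2.28 Å (bond order 0.21).

There the two breaking bonds have come 56% of their way on the mean; in its class, 409 steps computed alike, the median is 53% and eight of ten lie between 50% and 56%: this step lies at the upper edge of that span, within a point of its end.

These steps split at their median reaction energy, -0.4 kcal/mol: the half with the lower reaction energies has its saddle points at a median of 53%, the other half at 54%: within a point of each other: in this class the two halves do not part; this step is of the half with the lower reaction energies.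

Beside two other classes computed alike, from the most downhill on, each with its median reaction energy and the median of how far the bonds have come at its saddle points: a 1,3-dipolar cycloaddition of a nitrile sulfide to an alkyne, 205 steps: -75.4 kcal/mol, 18%; a hetero-Diels-Alder reaction of a diene with a heterodienophile, 614 steps: -15.4 kcal/mol, 43%; this step's class, 409 steps: -0.4 kcal/mol, 53%.

Over the steps of this step's class the bond in C3-C6's place is the further along at the saddle point in 0 of every 100, the one in C7-O8's place in 100; in 0 the two are level or no call can be made; in this step C7-O8 is the further along.

Within 3 points of the median of this step's class: there lie eight of ten or more of its steps, and so much a next step of the class has to allow for. This step's barrier is better taken from ωB97M-V/def2-TZVP, which on the same geometries gives 44.1 kcal/mol. At ωB97M-V/def2-TZVP the median reaction energy for the 1,3-dipolar cycloaddition of a nitrile sulfide to an alkyne would be about -83 kcal/mol in place of -75.4 kcal/mol.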